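`COc1ccc([C:6]2=[CH:1][C@@H:7](C)[C:9](=O)[O:4][CH2:5]2)cc1`

Let me see what sits where. C6 carries the methoxyphenyl ring. C1 bears one hydrogen and is joined to C6 by the ring double bond. C7 carries a methyl group and one hydrogen. C9 is the carbonyl carbon of the ester group, and O4 is the ester oxygen inside the ring. C5 is a methylene carbon between O4 and C6. The ring as drawn has six members.

The step as drawn is `COc1ccc([C:6]2=[CH:1][C@@H:7](C)[C:9](=O)[O:4][CH2:5]2)cc1>>COc1ccc([C:6](/[CH:1]=[CH:7]/C)=[CH2:5])cc1.O=[C:9]=[O:4]`.

As drawn, from left to right, this step is a retro-hetero-Diels-Alder loss of carbon dioxide from a 3,6-dihydro-2-pyranone to a diene.

The left side is one molecule and the right side is two. I read the changes off both sides. C7-C9 breaks. C5-O4 breaks. C7-C1 rises to a double bond. C6-C5 rises to a double bond. C1-C6 drops to a single bond. O4-C9 rises to a double bond, and C9 leaves with its carbonyl oxygen as carbon dioxide. The methoxyphenyl ring stays on C6. The methyl group stays on C7. C5 becomes a methylene end of the diene. So the ring is gone on the right.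

Before any number, I take the forecast made from the structures alone. The forecaster pictured one transition state and no intermediate, and it concluded that the path would run in one stage. The forecaster reasoned that C5-O4 would be the weaker of the two breaking bonds. It argued that stretching C5-O4 would build positive character at C5 and negative charge at O4. It mistakenly held that positive character at C5 should be relayed through the ring double bond into the methoxyphenyl ring; that ring sits on C6, the middle carbon of the allyl unit, and the double bond relays the charge only to C1. Negative charge on O4 should spread over the carboxyl unit. The forecaster expected C5-O4 to lead and C7-C9 to come after it. It judged the step to be close to neutral in energy, and it inferred that the transition state should be central. The forecaster thought that the step would need strong heating, and it inferred a barrier from that.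

Now I walk the path. I fix the terms once. Barriers are counted from the minimum at the reactant end of the path; unless something else is named they are given in electronic energy, in the gas phase, at B3LYP-D3(BJ)/def2-SVP. The bond orders are of Wiberg's kind, in the IAO basis. At each point I watch two things: the energy and the two breaking bonds.

I begin near the reactant end. What do the two breaking bonds look like there? At 1% of the stretch of the path in which the bonds change the electronic energy at B3LYP-D3(BJ)/def2-SVP in the gas phase is 11.1 kcal/mol above the minimum at the reactant end of the path, with C7-C9 at 1.54 Å (bond order 0.92), C5-O4 at 1.59 Å (0.86).

Next I go to the top of the climb. Where on the stretch does it stand? The transition state comes at 51% of the stretch of the path in which the bonds change. As for the place of the top, the blind forecast that the transition state would be central holds: judged by how far the bond changes have come, the transition state is central.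

How high is it? The calculation puts the saddle point at a 39.5 kcal/mol barrier in electronic energy above the minimum at the reactant end of the path at B3LYP-D3(BJ)/def2-SVP in the gas phase. Beside that stands a 44.9 kcal/mol barrier in electronic energy above the minimum at the reactant end of the path at ωB97M-V/def2-TZVP//B3LYP-D3(BJ)/def2-SVP in the gas phase. On the height: the blind forecast of 36.0 kcal/mol for the barrier in electronic energy above the minimum at the reactant end of the path at B3LYP-D3(BJ)/def2-SVP in the gas phase lies 3.5 kcal/mol under the calculated value.

Now the two breaking bonds, one against the other. Which of them goes ahead at the top? At the transition state, C5-O4 is further along than C7-C9. I take each bond on its own. C5-O4 is half changed at 40% of the stretch of the path in which the bonds change. C7-C9 is half changed at 57% of that stretch. The blind forecast that C5-O4 would change before C7-C9 along the path holds: along the path C7-C9 lags behind C5-O4.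

How many stages does the path have? The forecast that the path would run in one stage holds: the path runs in one stage.

I go past the top now and take the same two bonds once more. At 96% of the stretch of the path in which the bonds change the electronic energy at B3LYP-D3(BJ)/def2-SVP in the gas phase is 18.8 kcal/mol above the minimum at the reactant end of the path, with C7-C9 at 2.35 Å (bond order 0.09), C5-O4 at 2.44 Å (0.03).

At 96% of that stretch the path is not yet at its end: the energy there lies 20.3 kcal/mol above the minimum at the product end of the path. The step has a reaction energy of -1.5 kcal/mol in electronic energy between the minima at the two ends of the path at B3LYP-D3(BJ)/def2-SVP in the gas phase.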